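In `C/[CH:2]=[CH:9]\[CH2:5][O:8]/[CH:1]=[CH:3]/Oc1ccccc1>>C[C@@H:2]([CH:9]=[CH2:5])[C@H:3](Oc1ccccc1)[CH:1]=[O:8]`, a methyl group sits on C2 and a phenoxy group sits on C3. C2 is double-bonded to C9, and C9 is joined to C5. C5 carries O8, and O8 is joined to C1, which is double-bonded to C3. Read along that chain, the six atoms C2, C9, C5, O8, C1 and C3 make one line, and its two ends are the carbons that carry the substituents. On the right of the arrow those two ends are joined: C3-C2 forms and O8-C5 breaks. C1-O8 rises to a double bond, which makes C1 an aldehyde carbon. C5-C9 rises to a double bond, which gives a vinyl group on C2. C3-C1 and C9-C2 each drop to a single bond. The phenoxy group stays on C3 and the methyl group stays on C2.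

The step drawn here, read from left to right, is a Claisen-type [3,3]-sigmatropic rearrangement of an allyl vinyl or allyl aryl ether, sulfide or amine.

The forecaster reasoned that the phenoxy oxygen on C3 should stabilize partial positive character and lower the barrier against the bare parent ether. It thought the methyl group on C2 should be roughly a wash. The forecaster concluded that the barrier should lie clearly below that of the parent. The forecaster expected a single transition state on a path in one stage, with no intermediate along the way. It reasoned that the oxygen on C3 would loosen the transition state, so that O8-C5 would be stretched while C3-C2 stayed long. The forecaster concluded that O8-C5 would change before C3-C2. The forecaster judged that the transition state would sit roughly midway between the two ends and would be central.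

Now to the numbers. Energies are given in electronic energy at B3LYP-D3(BJ)/def2-SVP in the gas phase and a barrier is counted from the minimum at the reactant end of the path, unless something else is named. By bond order is meant the Wiberg bond order in the IAO basis. In the calculation, the bonds to look at are C3-C2 and O8-C5. At 4% of the stretch of the path in which the bonds change, the electronic energy at B3LYP-D3(BJ)/def2-SVP in the gas phase is 11.1 kcal/mol above the minimum at the reactant end of the path, with C3-C2 at 2.69 Å (bond order 0.05), O8-C5 at 1.55 Å (0.83).

Where does the transition state lie? 38% of the stretch of the path in which the bonds change lies before the transition state. Look at C3-C2 and O8-C5 there. At 38% of the stretch of the path in which the bonds change, the electronic energy at B3LYP-D3(BJ)/def2-SVP in the gas phase is 21.7 kcal/mol above the minimum at the reactant end of the path, with C3-C2 at 2.44 Å (bond order 0.25), O8-C5 at 1.98 Å (0.39). In the calculation the six reacting atoms lie at the saddle point roughly as in the chair form of cyclohexane. The blind forecast that the transition state would be central holds: judged by how far the bond changes have come at the transition state, 42% on average (under 40% early, over 60% late), the transition state is central; the per cent of the stretch says where it lies on the way, which is another measure.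

Next, the height of the climb. The calculation gives a 28.8 kcal/mol barrier at ωB97M-V/def2-TZVP//B3LYP-D3(BJ)/def2-SVP in the gas phase, in electronic energy, above the minimum at the reactant end of the path. Beside it stands a 21.7 kcal/mol barrier at B3LYP-D3(BJ)/def2-SVP in the gas phase, in electronic energy, above the minimum at the reactant end of the path. The blind forecast of 27.0 kcal/mol for the barrier in electronic energy above the minimum at the reactant end of the path at B3LYP-D3(BJ)/def2-SVP in the gas phase came out 5.3 kcal/mol too high.

Do the two bonds change together or one after the other? The blind forecast that O8-C5 would change before C3-C2 along the path holds: along the path O8-C5 changes before C3-C2. O8-C5 is half changed at 32% of the stretch of the path in which the bonds change, and C3-C2 is half changed at 58% of that stretch. The blind forecast that the path would run in one stage holds: the path runs in one stage.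

From the point at 38% of the stretch of the path in which the bonds change, the energy has 38.5 kcal/mol yet to fall to the minimum at the product end of the path. The step has a -16.8 kcal/mol reaction energy at B3LYP-D3(BJ)/def2-SVP in the gas phase, in electronic energy, between the minima at the two ends of the path.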